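How high is the barrier of the step `O=c1o[cH:2][cH:5][cH:3][cH:8]1.Fc1c(F)c(F)c([CH:1]=[CH2:6])c(F)c1F>>O=C1O[C@H:2]2[CH:5]=[CH:3][C@@H:8]1[CH2:6][C@H:1]2c1c(F)c(F)c(F)c(F)c1F`, how long are the two forming bonds at its transition state, and where does that transition state lie along the path?

The forecaster pictured the six-membered ring as a four-carbon diene with C2 and C8 as its ends. The forecaster pictured the vinyl group as the dienophile. As drawn, from left to right, this step is a Diels-Alder reaction of a 2-pyrone with an alkene. Partner A is `O=c1[cH:8][cH:3][cH:5][cH:2]o1`, which bears C2, C3, C5 and C8, and partner B is `[CH2:6]=[CH:1]c1c(F)c(F)c(F)c(F)c1F`, which bears C1 and C6. The ring of partner A holds five carbons and one oxygen; C2 is bonded to the ring oxygen, C8 to the carbonyl carbon, and C5 and C3 lie between them. In partner B, C1 bears the pentafluorophenyl group and C6 is the bare methylene end. Two new bonds must form: C8 joins C6, and C2 joins C1. In the drawn product C3 and C5 are joined by a double bond, and C6 and C1 by a single bond.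

The forecaster reasoned that the ring oxygen pushed electron density toward C2 and C5 and that the carbonyl group pulled it from C8, but was probably mistaken about the two ends: by resonance the ring oxygen donates to C5 and C8, and the carbonyl group withdraws from C3 and C2. It reasoned that the pentafluorophenyl group withdrew density from the vinyl unit. Neither pairing of frontier orbitals should dominate strongly, and the step should be sluggish next to one with an activated dienophile. The forecaster expected a barrier in the range of unactivated cycloadditions of this diene. The forecaster expected C8-C6 to be the tighter contact because it would join the bare methylene carbon to the carbon next to the carbonyl group. C2-C1 was expected to trail it because C1 would carry the aryl ring and be stabilised by conjugation with that ring. Both bonds should still be far from their final single-bond length, so the saddle point would sit roughly midway along the path.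

Now the calculation. The path has a single stage. For the energies, the level is ωB97M-V/def2-TZVP//B3LYP-D3(BJ)/def2-SVP in the gas phase and the energies are given in electronic energy, unless something else is named; a barrier is counted from the complex of the two partners. A first figure for the climb is a 15.5 kcal/mol barrier in electronic energy above the separated molecules at B3LYP-D3(BJ)/def2-SVP in the gas phase. The figure the question asks for is a 27.3 kcal/mol barrier in electronic energy above the complex of the two partners at ωB97M-V/def2-TZVP//B3LYP-D3(BJ)/def2-SVP in the gas phase. The blind forecast of 24.0 kcal/mol for the barrier in electronic energy above the complex of the two partners at ωB97M-V/def2-TZVP//B3LYP-D3(BJ)/def2-SVP in the gas phase was 3.3 kcal/mol too low. Past the saddle point, the calculation arrives at a reaction energy in electronic energy between the minima at the two ends of the path at ωB97M-V/def2-TZVP//B3LYP-D3(BJ)/def2-SVP in the gas phase that comes to -21.4 kcal/mol.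

What does reaching the saddle point cost each partner? The electronic distortion energy of partner A at B3LYP-D3(BJ)/def2-SVP in the gas phase, 22.7 kcal/mol, is larger than that of partner B, 11.7 kcal/mol. Opposite these costs stands an electronic interaction energy of -19.0 kcal/mol between the two distorted partners at the transition state at B3LYP-D3(BJ)/def2-SVP in the gas phase. For the frontier orbitals of the two partners, the gap from the HOMO of partner A to the LUMO of partner B at B3LYP-D3(BJ)/def2-SVP, 4.9 eV, and the gap from the HOMO of partner B to the LUMO of partner A at B3LYP-D3(BJ)/def2-SVP, 5.0 eV, are about the same.

The geometry answers the next part of the question. The new bond in the optimised product has C8-C6 at 1.56 Å at the product end of the path, and the saddle point has C8-C6 at 2.11 Å at the transition state. The forecast of 2.10 Å for C8-C6 was 0.01 Å too short, which counts as a hit. The second new bond appears as C2-C1 at 1.56 Å at the product end of the path, and the saddle point has C2-C1 at 2.27 Å at the transition state. The forecast of 2.35 Å for C2-C1 was 0.08 Å too long, which counts as a hit.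

Bond orders come next, and the charges are IAO charges and the bond orders are of Wiberg's kind, in the IAO basis, at B3LYP-D3(BJ)/def2-SVP. The two new contacts show C8-C6 with a bond order of 0.46 at the transition state and C2-C1 with a bond order of 0.34. Inside the ring of partner A the computed structure has C3-C5 with a bond order of 1.49, C8-C3 with a bond order of 1.31 and C5-C2 with a bond order of 1.36. The vinyl unit of partner B has C6-C1 with a bond order of 1.40.

What remains is the place of the saddle point along the path. C8-C6 stands at 47% of its change in bond order, and C2-C1 stands at 36% of its change in bond order. On average the two forming bonds stand at 42% of their change in bond order. The computed structure has a synchronicity of 0.87 at the transition state. The blind forecast that the transition state would be central holds: the transition state is central.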